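`O=[S:8]1(=O)[CH2:4][CH:9]=[CH:5][C@@H:1]1C1CC1`

A: C4-S8 and C1-S8 break, both at S8. C4-C9 and C5-C1 each rise to a double bond, and C9-C5 drops to a single bond.

B: What does the starting structure look like?

A: `O=[S:8]1(=O)[CH2:4][CH:9]=[CH:5][C@@H:1]1C1CC1` is a five-membered ring of S8, C4, C9, C5 and C1, with a cyclopropyl group on C1. Sulfur dioxide leaves and the diene `C=C/C=C/C1CC1` remains.

B: Where was the geometry of this step found?

A: The saddle point and the minima on both sides were optimised at B3LYP-D3(BJ)/def2-SVP. Every other level is a single point on those geometries.

B: Then two questions are open. How high is the barrier at each of those other levels, and how far does each number lie from the one at the geometry's own level?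

A: Let us fix the convention: what follows is electronic energy at B3LYP-D3(BJ)/def2-SVP in the gas phase wherever nothing else is named, with each barrier counted from the reactant at its lowest located minimum. For the geometry's own level, the calculation finds a 17.2 kcal/mol barrier in electronic energy above the reactant at its lowest located minimum at B3LYP-D3(BJ)/def2-SVP in the gas phase.

B: Take the single points one level at a time, with the two basis sets of one functional as the opening pair. What comes out for the smaller basis set?

A: That single point gives a 27.1 kcal/mol barrier in electronic energy above the reactant at its lowest located minimum at M06-2X/6-31G(d)//B3LYP-D3(BJ)/def2-SVP in the gas phase.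

B: And for the other basis set of that pair?

A: Here the saddle point carries a 25.2 kcal/mol barrier in electronic energy above the reactant at its lowest located minimum at M06-2X/6-311+G(d,p)//B3LYP-D3(BJ)/def2-SVP in the gas phase.

B: One level remains.

A: It comes out with a 28.2 kcal/mol barrier in electronic energy above the reactant at its lowest located minimum at PBE0-D3(BJ)/def2-TZVP//B3LYP-D3(BJ)/def2-SVP in the gas phase.

B: Now the two ends of the step. What separates the ring from sulfur dioxide and the diene as free molecules?

A: The geometry's own level has a reaction energy in electronic energy between the separate, relaxed molecules of the two sides at B3LYP-D3(BJ)/def2-SVP in the gas phase that comes to 6.4 kcal/mol. The opening single point has a reaction energy in electronic energy between the separate, relaxed molecules of the two sides at M06-2X/6-31G(d)//B3LYP-D3(BJ)/def2-SVP in the gas phase that comes to 14.6 kcal/mol. The one with the other basis set has a reaction energy in electronic energy between the separate, relaxed molecules of the two sides at M06-2X/6-311+G(d,p)//B3LYP-D3(BJ)/def2-SVP in the gas phase that comes to 12.7 kcal/mol. The remaining level has a reaction energy in electronic energy between the separate, relaxed molecules of the two sides at PBE0-D3(BJ)/def2-TZVP//B3LYP-D3(BJ)/def2-SVP in the gas phase that comes to 22.0 kcal/mol.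

B: Back to the saddle point, then, and to the second question. Keep the same order of levels. What is the shift for the opening single point?

A: Set against B3LYP-D3(BJ)/def2-SVP, M06-2X/6-31G(d)//B3LYP-D3(BJ)/def2-SVP raises the barrier, counted from the reactant at its lowest located minimum, by 9.9 kcal/mol, both in electronic energy in the gas phase.

B: And with the other basis set?

A: Set against B3LYP-D3(BJ)/def2-SVP, M06-2X/6-311+G(d,p)//B3LYP-D3(BJ)/def2-SVP raises the barrier, counted from the reactant at its lowest located minimum, by 8.1 kcal/mol, both in electronic energy in the gas phase.

B: And for the remaining level?

A: Set against B3LYP-D3(BJ)/def2-SVP, PBE0-D3(BJ)/def2-TZVP//B3LYP-D3(BJ)/def2-SVP raises the barrier, counted from the reactant at its lowest located minimum, by 11.1 kcal/mol, both in electronic energy in the gas phase.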